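`C[CH:5]=[N+:7]=[N-:8].CC[C:6]#[C:2]C`

Let us begin with what the two drawings tell us. In the diazo partner, C5 carries a methyl group and one hydrogen and is bonded to N7, the central nitrogen, which bears the formal positive charge. N8 is the terminal nitrogen and bears the formal negative charge. In the alkyne, C6 carries an ethyl group and C2 a methyl group. Written out, the step is `C[CH:5]=[N+:7]=[N-:8].CC[C:6]#[C:2]C>>CC[C:6]1=[C:2](C)[C@H:5](C)[N:7]=[N:8]1`. As drawn, from left to right, this step is a 1,3-dipolar cycloaddition of a diazo compound to an alkyne. We see C5-C2 and N8-C6 as the two new bonds, and they close a ring of five atoms. C5-N7, drawn double on the left, drops to a single bond, and C2-C6 is drawn triple on the left and double on the right.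

How high is the barrier of this step? And what happens to that number when we change the kind of energy, the level or the medium? To fix our convention, unless the sentence names something else, read every energy as electronic energy at ωB97M-V/def2-TZVP on geometries from B3LYP-D3(BJ)/def2-SVP in the gas phase and every barrier as measured from the separated molecules. The saddle point has a barrier of 17.5 kcal/mol in electronic energy above the separated molecules at ωB97M-V/def2-TZVP//B3LYP-D3(BJ)/def2-SVP in the gas phase.

Let us keep this saddle point and walk through the kinds of energy. The zero-point correction brings us to a barrier of 18.8 kcal/mol in electronic energy with zero-point energy above the separated molecules at ωB97M-V/def2-TZVP//B3LYP-D3(BJ)/def2-SVP in the gas phase. Then we write down a barrier of 18.0 kcal/mol in enthalpy above the separated molecules at ωB97M-V/def2-TZVP//B3LYP-D3(BJ)/def2-SVP in the gas phase. The free energy of activation is the difference in Gibbs free energy between the saddle point and the separated molecules in their standard state, the quantity that enters the rate constant of transition-state theory. Our harmonic treatment puts a barrier of 32.3 kcal/mol in free energy (harmonic, 1 atm) above the separated molecules at ωB97M-V/def2-TZVP//B3LYP-D3(BJ)/def2-SVP in the gas phase on the board. Changing the standard state, we reach a barrier of 30.4 kcal/mol in free energy (harmonic, 1 M) above the separated molecules at ωB97M-V/def2-TZVP//B3LYP-D3(BJ)/def2-SVP in the gas phase. Returning to the earlier standard state and changing the treatment of the low modes, we reach a barrier of 32.0 kcal/mol in free energy (low modes after Grimme, 1 atm) above the separated molecules at ωB97M-V/def2-TZVP//B3LYP-D3(BJ)/def2-SVP in the gas phase. Both changes at once leave us with a barrier of 30.1 kcal/mol in free energy (low modes after Grimme, 1 M) above the separated molecules at ωB97M-V/def2-TZVP//B3LYP-D3(BJ)/def2-SVP in the gas phase.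

Now we hold the geometries still and go back to bare electronic energy, changing the method. On the geometries optimised at B3LYP-D3(BJ)/def2-SVP, the saddle point's and those of the minima on both sides, the barrier in electronic energy above the separated molecules in the gas phase comes to 14.4 kcal/mol at B3LYP-D3(BJ)/def2-SVP, 12.9 kcal/mol at B3LYP-D3(BJ)/6-31G(d), 16.1 kcal/mol at M06-2X/6-31G(d), 15.6 kcal/mol at PBE0-D3(BJ)/def2-TZVP and 17.5 kcal/mol at ωB97M-V/def2-TZVP. We can also set each of these beside the level of the geometry. With B3LYP-D3(BJ)/def2-SVP as the reference, B3LYP-D3(BJ)/6-31G(d)//B3LYP-D3(BJ)/def2-SVP gives a barrier, counted from the separated molecules, that is 1.5 kcal/mol lower, in electronic energy in the gas phase. Turning to the other two, with B3LYP-D3(BJ)/def2-SVP as the reference, M06-2X/6-31G(d)//B3LYP-D3(BJ)/def2-SVP gives a barrier, counted from the separated molecules, that is 1.7 kcal/mol higher, in electronic energy in the gas phase, and with B3LYP-D3(BJ)/def2-SVP as the reference, PBE0-D3(BJ)/def2-TZVP//B3LYP-D3(BJ)/def2-SVP gives a barrier, counted from the separated molecules, that is 1.2 kcal/mol higher, in electronic energy in the gas phase.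

The medium comes last. At B3LYP-D3(BJ)/def2-SVP, in electronic energy, a conductor-like polarizable continuum model of acetonitrile in place of the gas phase raises the barrier, counted from the separated molecules, by 1.3 kcal/mol. Next on the board, at B3LYP-D3(BJ)/def2-SVP, in electronic energy, the SMD (solvation model based on density) continuum model of acetonitrile in place of the gas phase raises the barrier, counted from the separated molecules, by 1.2 kcal/mol. For the other solvent, at B3LYP-D3(BJ)/def2-SVP, in electronic energy, a conductor-like polarizable continuum model of toluene in place of the gas phase moves the barrier, counted from the separated molecules, by 0.8 kcal/mol: the two values count as about the same.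

Where does the step lead? The path ends with a reaction energy of -53.0 kcal/mol in electronic energy between the minima at the two ends of the path at ωB97M-V/def2-TZVP//B3LYP-D3(BJ)/def2-SVP in the gas phase. The calculation also gives a reaction energy of -48.5 kcal/mol in electronic energy between the minima at the two ends of the path at B3LYP-D3(BJ)/def2-SVP in the gas phase.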